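`Cl[C:8]1=[CH:4][CH:1]=[CH:7]C1.CO/[CH:6]=[CH:3]/C=O`

Both reactions start from the same chlorinated five-membered ring, `Cl[C:8]1=[CH:4][CH:1]=[CH:7]C1`, whose diene ends C8 and C7 are joined through a methylene carbon. C8 bears the chlorine. The partner is an alkene with an aldehyde on C3, and the group on C6 is what differs: methoxy in `CO/[CH:6]=[CH:3]/C=O`, trifluoromethyl in `O=C/[CH:3]=[CH:6]/C(F)(F)F`. Two bonds form, C8-C6 and C7-C3. The changed group sits directly on an atom that gains a bond, and that atom meets the carbon with the chlorine.

What should such a change do? The forecaster reasoned that the methoxy group would push electrons through the alkene into the aldehyde, and that this conjugation would be partly given up as C8-C6 formed. It reasoned that the trifluoromethyl group would make C6 a more electrophilic partner for the ring. The forecaster expected the size of that group to exact a price at the carbon that meets the chlorinated C8. It judged that the electronic effect would outweigh this price only in part. The trifluoromethyl member should then have the lower barrier, and the price should keep the gap between the two in check.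

Now the barriers. The level is ωB97M-V/def2-TZVP//B3LYP-D3(BJ)/def2-SVP in the gas phase and the energies are given in electronic energy, unless something else is named; a barrier is counted from the separated molecules. Each member's transition state is the endo one; the exo paths are not compared here. The blind forecast that the trifluoromethyl member would have the lower barrier holds: the barrier in electronic energy above the separated molecules at ωB97M-V/def2-TZVP//B3LYP-D3(BJ)/def2-SVP in the gas phase for the methoxy member, 20.2 kcal/mol, is higher than that for the trifluoromethyl member, 14.4 kcal/mol. As for the gap, the blind forecast of 2.5 kcal/mol for the gap by which the trifluoromethyl member would lie below the other, both barriers taken in electronic energy above the separated molecules at ωB97M-V/def2-TZVP//B3LYP-D3(BJ)/def2-SVP in the gas phase, came out 3.3 kcal/mol too small. In the calculation, the barrier in electronic energy above the separated molecules at ωB97M-V/def2-TZVP//B3LYP-D3(BJ)/def2-SVP in the gas phase of the methoxy member lies 5.8 kcal/mol above that of the trifluoromethyl member.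

How far has each new bond come at the transition state? The bond to ask about next is the one that reaches the changed carbon, C8-C6. The bond orders are of Wiberg's kind, in the IAO basis, at B3LYP-D3(BJ)/def2-SVP. Measured that way, the share of its change in bond order that C8-C6 has made at the transition state of the methoxy member, 48%, is larger than that at the transition state of the trifluoromethyl member, 40%.

The other forming bond is C7-C3, at the carbon that carries the aldehyde. How evenly do the bonds change? The two members are about the same in the share of its change in bond order that C7-C3 has made and the synchronicity, all at the transition state. Taking C8-C6 and C7-C3 as a pair, the mean share of their change in bond order that the two forming bonds have made at the transition state of the methoxy member, 42%, is larger than that at the transition state of the trifluoromethyl member, 36%.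

Where does each step end? Both products have a double bond between C4 and C1, while C8-C4, C1-C7 and C6-C3 have become single bonds, with the chlorine still on C8. For the step as a whole, the reaction energy in electronic energy between the separate, relaxed molecules of the two sides at ωB97M-V/def2-TZVP//B3LYP-D3(BJ)/def2-SVP in the gas phase for the trifluoromethyl member, -32.0 kcal/mol, is lower than that for the methoxy member, -22.3 kcal/mol.

Last come the barriers at the level used for the geometries: the barrier in electronic energy above the separated molecules at B3LYP-D3(BJ)/def2-SVP in the gas phase for the trifluoromethyl member, 6.9 kcal/mol, is lower than that for the methoxy member, 14.2 kcal/mol.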